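Here is the step as drawn: `O=[C:7](O)[O:5]O.C=[CH:2]C>>C=[C:2](C)[C:7](=O)O.O[OH:5]`. A class here gathers steps in which the same bonds change; in this step a carbon-carbon bond forms, a hydrogen-oxygen bond forms, a carbon-hydrogen bond breaks and a carbon-oxygen bond breaks; its fellow members are steps that start from two molecules, from a public data set, recomputed here. Of a structure only the changing bonds, and which of them have an atom in common, decide on membership; 10 non-hydrogen atoms is the largest member's size.

Start with what sits on the reacting atoms. One molecule is a peroxy compound built on a single carbon: C7 carries a carbonyl oxygen, a hydroxyl group and O5, and O5 carries a further hydroxyl group, giving an oxygen-oxygen link next to the reacting carbon. Its partner is propene, and the reacting carbon is the middle one: C2 bears a methyl group, is double-bonded to the methylene end and holds H2, the single hydrogen on that carbon.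

C7 gives up O5 as C7-O5 breaks, and C2 gives up H2 as C2-H2 breaks. H2 goes over to O5, with H2-O5 as a new bond, and C7 attaches to C2, with C2-C7 as a new bond. At the saddle point the reacting atoms C2, C7, O5 and H2 form a ring of four atoms.

Two molecules come out. C2 now bears a carboxylic acid group, built on C7, in methacrylic acid, and O5 now bears the former H2 beside its hydroxyl group in hydrogen peroxide.

Counted from the separated molecules: electronic energies, gas phase, geometries from B3LYP-D3(BJ)/def2-SVP throughout. This step's barrier is 65.6 kcal/mol at B3LYP-D3(BJ)/def2-SVP and 72.3 kcal/mol at ωB97M-V/def2-TZVP: it moves by +6.7 kcal/mol. The class's own record, 72 steps computed alike: a median move of +6.3 kcal/mol, eight of ten from +4.5 kcal/mol to +8.4 kcal/mol: this step lies inside that span. For a next step computed alike expect the barrier at ωB97M-V/def2-TZVP within 2.1 kcal/mol of its barrier at B3LYP-D3(BJ)/def2-SVP plus the class's median: of the steps counted, eight of ten or more bear that out. This step's own barriers, 65.6 kcal/mol at B3LYP-D3(BJ)/def2-SVP and 72.3 kcal/mol at ωB97M-V/def2-TZVP, differ by 6.7 kcal/mol; the sum with the median, 71.9 kcal/mol, is 0.4 kcal/mol off, within the allowance. This step is itself among the 72 steps counted.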